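`CCC(=O)[C@H:8]([C:3]#[CH:1])[O:6][S:9]C`

The bond to make is C1-S9 and the bond to break is C8-O6, as `CCC(=O)[C@H:8]([C:3]#[CH:1])[O:6][S:9]C>>CCC(=O)[CH:8]=[C:3]=[CH:1][S@:9](C)=[O:6]` draws them. The step drawn here, read from left to right, is a [2,3]-sigmatropic rearrangement of a propargylic sulfenate to an allenyl sulfoxide.

The reactant `[CH:1]#[C:3][C@H:8]([O:6][S:9]C)C(=O)CC` is an open chain built around C8, a carbon drawn with a defined configuration. C8 carries a hydrogen, the carbonyl carbon of an ethyl ketone, the alkyne carbon C3 and the oxygen O6. The alkyne is terminal: C3 is triple-bonded to C1, and C1 bears a hydrogen. O6 is bonded to C8 on one side and to the sulfur S9 on the other, and S9 carries a methyl group. The atoms therefore run in a chain S9, O6, C8, C3, C1, and the two ends of that chain are the atoms that have to join. The reacting atoms form a ring of five atoms at the saddle point, and those five are C1, C3, C8, O6 and S9. The ethyl ketone and the methyl group are drawn the same on both sides.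

In the product `CCC(=O)[CH:8]=[C:3]=[CH:1][S@:9](C)=[O:6]` the new C1-S9 bond ties the sulfur to the former alkyne end, and C1 now bears S9 and its hydrogen. C1-C3, a triple bond in the reactant, is drawn as a double bond. C3-C8 rises to a double bond, which gives the allene C1, C3, C8, with the ketone and a hydrogen on C8. O6 has left C8 and stays on the sulfur, where O6-S9 rises to a double bond. S9 now bears O6, the methyl group and C1, and it is the atom drawn with a defined configuration.

Geometries from B3LYP-D3(BJ)/def2-SVP; on them electronic energies in the gas phase, barriers from the reactant at its lowest located minimum. The barrier of this step: 23.6 kcal/mol at M06-2X/def2-TZVP; 22.3 kcal/mol at ωB97M-V/def2-TZVP; the move, -1.3 kcal/mol. That move has a median of -1.7 kcal/mol in its class (42 steps computed alike) and runs from -2.4 kcal/mol to -1.3 kcal/mol in eight of ten: this step lies at the upper edge of that span. For a next step of this class computed alike: add the class's median to the barrier at M06-2X/def2-TZVP and allow for 0.7 kcal/mol: in eight of ten or more of these steps the sum lay that near the barrier at ωB97M-V/def2-TZVP. On this step itself 23.6 kcal/mol with the median added gives 21.9 kcal/mol, 0.4 kcal/mol from the 22.3 kcal/mol at ωB97M-V/def2-TZVP: within that allowance; without the median added the miss is 1.3 kcal/mol; this step is itself among the 42 steps counted.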